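Take the reaction as drawn, and you can read the groups around its reacting atoms straight off the structures: `CCC1(C)C[C:9](=[O+:6][O-:5])C1>>CCC1(C)C[C:9]2(C1)[O:6][O:5]2`. The step drawn here, read from left to right, is a closure of a carbonyl oxide to a dioxirane. What sits on C9? You find two ring methylene groups and O6, joined to it by a double bond. C9 is a member of a four-membered carbon ring, and the ring carbon opposite it bears a methyl group and an ethyl group. What do the oxygens carry? O6, in the middle of the chain, has a formal positive charge, and the end atom O5 has a formal negative charge. Which bonds change? C9-O5 forms, and C9-O6 drops to a single bond. In the product you see a new three-membered ring of C9, O6 and O5; C9 is now a spiro centre bearing both oxygens, and O5 and O6 carry no formal charge. Both barriers start from the reactant at its lowest located minimum; B3LYP-D3(BJ)/def2-SVP, gas phase, is the level of geometries, harmonic frequencies and energies alike; in this class one molecule passes through the saddle point. A barrier with zero-point energy is the electronic barrier plus the change in the energy that vibrations retain at absolute zero. In electronic energy the barrier is 19.7 kcal/mol, with zero-point energy 18.9 kcal/mol: this step's correction comes to -0.8 kcal/mol. The corrections of 32 counted steps of the class have a median of -0.9 kcal/mol; four fifths lie from -1.4 kcal/mol to -0.7 kcal/mol; the step told here lies inside that range. A margin of 0.5 kcal/mol around the electronic barrier less 0.9 kcal/mol took in at least four in five of these steps: keep it for a further step. For this step the median correction gives 18.8 kcal/mol, the computed barrier 18.9 kcal/mol: a gap of 0.1 kcal/mol, inside the margin.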